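`CC(C)/[CH:2]=[S+:3]/[O-:9].C[C:8](c1ncco1)=[CH2:7]`

What happens to the two new bonds when the group on C8 changes from ethyl to oxazol-2-yl?

I write the reaction down: `CC(C)/[CH:2]=[S+:3]/[O-:9].C[C:8](c1ncco1)=[CH2:7]>>CC(C)[C@H:2]1[S:3][O:9][C@:8](C)(c2ncco2)[CH2:7]1`. That is the oxazol-2-yl member, with the dipole `CC(C)/[CH:2]=[S+:3]/[O-:9]` and the alkene `C[C:8](c1ncco1)=[CH2:7]`. The ethyl member keeps the dipole and takes `CC[C:8](C)=[CH2:7]` as its alkene. Now I read the atoms. The dipole runs C2, S3, O9. The alkene has a methylene end, C7, and a substituted end, C8. C8 carries a methyl group and the group I am changing. Two bonds form: C2-C7 and O9-C8. The atoms C2, S3, O9, C8 and C7 close a five-membered ring in the product. C7-C8 drops to a single bond, and C2-S3 drops to a single bond. The change sits directly on C8, an atom that gains a bond. C7 stands next to it.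

That leaves me three questions. Does the barrier move? How does each new bond respond? Where does the step end?

I take the barrier now, and I fix the convention: unless something else is named, an energy here is an electronic energy at ωB97M-V/def2-TZVP on geometries from B3LYP-D3(BJ)/def2-SVP in the gas phase, and a barrier is counted from the separated molecules. Going from the ethyl member to the oxazol-2-yl member lowers the barrier in electronic energy above the separated molecules at ωB97M-V/def2-TZVP//B3LYP-D3(BJ)/def2-SVP in the gas phase by 1.4 kcal/mol, from 16.9 kcal/mol to 15.5 kcal/mol.

Next I go to the transition states. The oxazol-2-yl member has an endo transition state, and so does the ethyl member, with the reacting atoms in a ring of five atoms. Endo and exo go by the alkene's methyl group here, and not by the group that is varied. I want bond orders here, so I settle their meaning: the bond orders are of Wiberg's kind, in the IAO basis, at B3LYP-D3(BJ)/def2-SVP.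

The group sits on C8. I start with the bond that C8 receives, O9-C8. The share of its change in bond order that O9-C8 has made at the transition state of the oxazol-2-yl member, 19%, is smaller than that at the transition state of the ethyl member, 25%. Now I cross to the methylene end and take C2-C7. The share of its change in bond order that C2-C7 has made at the transition state of the oxazol-2-yl member, 45%, is larger than that at the transition state of the ethyl member, 39%. I set the two bonds of the oxazol-2-yl member against each other: at the transition state of the oxazol-2-yl member, C2-C7 is further along than O9-C8.

Now I treat the pair as one. The mean share of their change in bond order that the two forming bonds have made at the transition state of the ethyl member, 32%, and that at the transition state of the oxazol-2-yl member, 32%, are about the same. Where on the path does that put each saddle point? The transition state is early in both members. How evenly do the two bonds change? The synchronicity at the transition state of the oxazol-2-yl member, 0.60, is smaller than that at the transition state of the ethyl member, 0.77.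

I turn to the third question, the end of the step. The reaction energy in electronic energy between the separate, relaxed molecules of the two sides at ωB97M-V/def2-TZVP//B3LYP-D3(BJ)/def2-SVP in the gas phase for the ethyl member, -38.7 kcal/mol, is lower than that for the oxazol-2-yl member, -35.8 kcal/mol.

One check remains: the same pair of barriers from the method that made the geometries. The barrier in electronic energy above the separated molecules at B3LYP-D3(BJ)/def2-SVP in the gas phase for the oxazol-2-yl member, 3.6 kcal/mol, is lower than that for the ethyl member, 6.5 kcal/mol.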